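The ring of atoms in which the bonds change can be read from the reaction as drawn: `CO/[CH:5]=[CH:6]/[CH:7]=[CH2:4].FC[CH:8]=[O:3]>>CO[C@@H:5]1[CH:6]=[CH:7][CH2:4][O:3][C@H:8]1CF`.

As drawn, from left to right, this step is a hetero-Diels-Alder reaction of a diene with a heterodienophile.

Which atoms make up that ring? At the saddle point the reacting atoms form a ring of six atoms, and the transition state is exo. C4, C7, C6 and C5 come from `[CH2:4]=[CH:7]/[CH:6]=[CH:5]/OC`, while C8 and O3 come from `[O:3]=[CH:8]CF`. C5 and C4 are the two ends of the four-carbon chain, with C5 bearing the methoxy group. C8 and O3 are the two ends of the carbon-oxygen double bond, and C8 bears the fluoromethyl group.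

Which bonds change as drawn? Two bonds form: C5-C8 and C4-O3. C8-O3 drops to a single bond. C5-C6 and C7-C4 each drop to a single bond, and C6-C7 rises to a double bond. In the drawn product, `CO[C@@H:5]1[CH:6]=[CH:7][CH2:4][O:3][C@H:8]1CF`, O3 is bonded to both C4 and C8, and C5 is bonded to C8.

Where do the energies of this step come from? The saddle point and the minima on both sides were optimised at B3LYP-D3(BJ)/def2-SVP, and each other level named here is a single point on those geometries. Two matters stay open. How high is the barrier at each level, and how far does each number lie from the one at the level of the geometries?

What follows is electronic energy at B3LYP-D3(BJ)/def2-SVP in the gas phase, with each barrier counted from the separated molecules, wherever nothing else is named.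

How high is the barrier? The calculation finds a 23.4 kcal/mol barrier above the separated molecules, in electronic energy at B3LYP-D3(BJ)/def2-SVP in the gas phase. The first single point gives a 24.6 kcal/mol barrier above the separated molecules, in electronic energy at M06-2X/6-31G(d)//B3LYP-D3(BJ)/def2-SVP in the gas phase. The second gives a 27.8 kcal/mol barrier above the separated molecules, in electronic energy at M06-2X/6-311+G(d,p)//B3LYP-D3(BJ)/def2-SVP in the gas phase. The third gives a 29.2 kcal/mol barrier above the separated molecules, in electronic energy at M06-2X/def2-TZVP//B3LYP-D3(BJ)/def2-SVP in the gas phase.

What separates the two sides of the reaction? On the optimised minima, the step has a reaction energy of -23.5 kcal/mol between the separate, relaxed molecules of the two sides, in electronic energy at B3LYP-D3(BJ)/def2-SVP in the gas phase. The first single point gives a reaction energy of -30.5 kcal/mol between the separate, relaxed molecules of the two sides, in electronic energy at M06-2X/6-31G(d)//B3LYP-D3(BJ)/def2-SVP in the gas phase. The second gives a reaction energy of -26.0 kcal/mol between the separate, relaxed molecules of the two sides, in electronic energy at M06-2X/6-311+G(d,p)//B3LYP-D3(BJ)/def2-SVP in the gas phase. The third gives a reaction energy of -24.7 kcal/mol between the separate, relaxed molecules of the two sides, in electronic energy at M06-2X/def2-TZVP//B3LYP-D3(BJ)/def2-SVP in the gas phase.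

How far does each barrier lie from the barrier at the level of the geometries? Taking the single points in the same order, with B3LYP-D3(BJ)/def2-SVP as the reference, M06-2X/6-31G(d)//B3LYP-D3(BJ)/def2-SVP gives a barrier, counted from the separated molecules, that is 1.2 kcal/mol higher, in electronic energy in the gas phase. For the second single point, with B3LYP-D3(BJ)/def2-SVP as the reference, M06-2X/6-311+G(d,p)//B3LYP-D3(BJ)/def2-SVP gives a barrier, counted from the separated molecules, that is 4.4 kcal/mol higher, in electronic energy in the gas phase. For the third, with B3LYP-D3(BJ)/def2-SVP as the reference, M06-2X/def2-TZVP//B3LYP-D3(BJ)/def2-SVP gives a barrier, counted from the separated molecules, that is 5.8 kcal/mol higher, in electronic energy in the gas phase.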